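Start with what has to happen to the bonds in `FC(F)(F)c1cccc([C:7]#[N+:8][CH2-:2])c1.COC(=O)[C:3]#[N:1]>>COC(=O)[C:3]1=[N:1][CH2:2][N:8]=[C:7]1c1cccc(C(F)(F)F)c1`. You have two bonds to make, C7-C3 and C2-N1, and the drawing asks you to break none.

Take the first reactant, `[CH2-:2][N+:8]#[C:7]c1cccc(C(F)(F)F)c1`. Its chain runs from the methylene end C2 through N8 to C7, and C7 carries the benzene ring with the trifluoromethyl group. As drawn, C2 has the formal negative charge and N8 the formal positive charge. Now take the second reactant, `COC(=O)[C:3]#[N:1]`. Here C3 carries the ester group and is joined to N1 by a triple bond. So C7 has to bond to C3 and C2 to N1, and both ends of the chain land on the cyano group.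

Now look at what is drawn on the right, `COC(=O)[C:3]1=[N:1][CH2:2][N:8]=[C:7]1c1cccc(C(F)(F)F)c1`. This molecule carries a five-membered ring. Three of its ring atoms come from the first reactant and two from the second. Walk round it and you meet C3, N1, C2, N8 and C7, and then C3 again. C3-N1 and C7-N8, triple bonds on the left, are double bonds on the right. C2-N8 is drawn as a single bond on both sides. The ester group stays on C3, and the benzene ring stays on C7.

As drawn, from left to right, this step is a 1,3-dipolar cycloaddition of a nitrile ylide to a cyano group. The path runs in one stage.

Two things remain for the calculation: the height of the barrier and the place of the transition state. For the numbers, what follows is electronic energy at B3LYP-D3(BJ)/def2-SVP in the gas phase, with each barrier counted from the complex of the two partners, wherever nothing else is named. Also, by bond order is meant the Wiberg bond order in the IAO basis.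

Take the pairs C7, C3 and C2, N1 and see where they stand: at 3% of the stretch of the path in which the bonds change, the electronic energy at B3LYP-D3(BJ)/def2-SVP in the gas phase is 3.6 kcal/mol above the complex of the two partners, with C7-C3 at 2.59 Å (bond order 0.06), C2-N1 at 2.78 Å (0.07).

How high is the barrier? The calculation finds a 7.8 kcal/mol barrier at B3LYP-D3(BJ)/def2-SVP in the gas phase, in electronic energy, above the complex of the two partners, and next to it stands a 9.2 kcal/mol barrier at ωB97M-V/def2-TZVP//B3LYP-D3(BJ)/def2-SVP in the gas phase, in electronic energy, above the complex of the two partners.

Where does the transition state lie? At the transition state the two forming bonds stand, on average, at 24% of their change in bond order; under 40% counts as early and over 60% as late, so it is early; the per cent of the stretch measures something else, the place on the way.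

Return now to C7-C3 and C2-N1: at 38% of the stretch of the path in which the bonds change, the electronic energy at B3LYP-D3(BJ)/def2-SVP in the gas phase is 7.8 kcal/mol above the complex of the two partners, with C7-C3 at 2.20 Å (bond order 0.25), C2-N1 at 2.37 Å (0.24).

The path goes on beyond the point at 38% of that stretch: the energy there is still 63.0 kcal/mol above the minimum at the product end of the path. The step as a whole comes out at a -55.2 kcal/mol reaction energy at B3LYP-D3(BJ)/def2-SVP in the gas phase, in electronic energy, between the minima at the two ends of the path.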